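The molecule is a three-carbon chain: a methyl group, a stereogenic carbon bearing a hydrazinyl group, and a methylene carbon bearing an aminooxy group. In the step `C[C@H:3]([NH:8]N)[CH2:7][O:9]N>>C[C@@H:3]([O:9]N)[CH2:7][NH:8]N` the two substituents exchange their carbons. C7-N8 and C3-O9 form, C7-O9 and C3-N8 break, and the four reacting atoms make up a ring of four at the transition state.

The IAO charges on the labelled atoms, at B3LYP-D3(BJ)/def2-SVP, in e, each at the reactant end of the path, at the transition state and at the product end: C7 -0.02, -0.07, -0.15; O9 -0.33, -0.66, -0.34; C3 0.00, 0.07, 0.12; N8 -0.31, -0.22, -0.31. O9 is the oxygen of the aminooxy group, bonded to an amino nitrogen on one side and to the methylene carbon C7 on the other, and of the three places it is at the transition state that O9 is most negative: by 0.33 e against the reactant end of the path, by 0.32 e against the product end. Summed without regard to sign, the charge on the labelled atoms is larger at the transition state than at either end of the path.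

Again reactant end, transition state, product end of the path: the Wiberg orders (IAO basis, at B3LYP-D3(BJ)/def2-SVP) of the bonds that change: C7-N8 0.02, 0.66, 1.02; C3-O9 0.03, 0.15, 0.94; C7-O9 0.96, 0.20, 0.03; C3-N8 1.00, 0.61, 0.02. C7-O9 joins the aminooxy oxygen to the methylene carbon of the starting structure, C3-O9 joins the same oxygen to the methyl-bearing stereocentre of the product, and of the bonds that form or break, C7-O9, which breaks, has come furthest at the transition state, 82% of its change in bond order, and C3-O9, which forms, least, 13%. A synchronicity of 1 would mean that the bonds that form or break (C7-N8, C3-O9, C7-O9 and C3-N8) have all gone through the same share of their change in bond order at the transition state; it is 0.68. The Wiberg orders of an atom's own changing bonds, summed at the reactant end of the path, then at the transition state, then at the product end: O9 (C3-O9 and C7-O9): 0.99, 0.35, 0.97, with its lowest value at the transition state. Lowest at the transition state, by 0.10 or more against both ends, in 95, neither lowest nor highest by that much in 5, highest in 0: that is how the sum of the orders of an atom's changing bonds stands in every 100 labelled atoms, in the steps computed for this set as this one was, that have two or more such bonds and are more negative at the transition state than at either end of the path; O9 is among the 95 with the lowest sum at the transition state.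

For this exchange of the hydrazinyl and aminooxy groups between C3 and C7, the calculation gives a barrier in electronic energy above the minimum at the reactant end of the path at ωB97M-V/def2-TZVP//B3LYP-D3(BJ)/def2-SVP in the gas phase that comes to 85.1 kcal/mol.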